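Reactant end of the path, nothing has moved yet, and all I have to work from is the drawn reaction: `C[C:2]1=[C:4](C2OCCO2)[C:5](=[O:8])[C:1](=[O:10])[O:7]1>>C[C:2]([C:4](C1OCCO1)=[C:5]=[O:8])=[O:7].[C-:1]#[O+:10]`. As drawn, from left to right, this step is a loss of carbon monoxide from a furan-2,3-dione to an alpha-oxoketene.

Go round the reactant's ring: O7, C1, C5, C4, C2 and back to O7, five atoms in all. C1 is a carbonyl carbon carrying O10, and its only other neighbours are the ring oxygen O7 and C5. C5 is a second carbonyl carbon, carrying O8, which places two carbonyl groups on adjacent ring atoms. C4 and C2 share the one carbon-carbon double bond of the ring. C2 carries a methyl group and is bonded to O7. C4 carries a dioxolane ring, attached through the acetal carbon between that ring's two oxygens.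

Now the bonds. No pair of atoms that starts unbonded ends up bonded here. Two bonds break, O7-C1 and C1-C5, and these are the two that hold C1 in the ring. C1 leaves with O10 as carbon monoxide, `[C-:1]#[O+:10]`. C1-O10 rises to a triple bond. What stays behind is an open chain, `C[C:2](=[O:7])[C:4](=[C:5]=[O:8])C1OCCO1`, with O7 on C2 and C5 on C4.

Atom by atom through that chain. O7-C2 rises to a double bond: O7 starts as a ring oxygen with two single bonds and ends as a carbonyl oxygen. C4-C2 drops to a single bond. C2 starts as a ring alkene carbon and ends as the carbonyl carbon of an acetyl group, with the methyl group still on it. C5-C4 rises to a double bond. C5 starts with three neighbours, C1, C4 and O8, and ends with two, C4 and O8, as the central carbon of the ketene. C4 ends bonded to three carbons: C2, C5 and the acetal carbon.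

The methyl group and the dioxolane ring are drawn the same on both sides of the arrow. The methyl group sits on C2 and the dioxolane ring on C4, the two ring carbons that C1 is not directly bonded to.

Counted from the minimum at the reactant end of the path, the energies are electronic, at B3LYP-D3(BJ)/def2-SVP in the gas phase; how far a bond has come is measured by the share made of its change in Wiberg bond order from end to end of the path. 29.6 kcal/mol is the barrier, +18.1 kcal/mol the reaction energy. At the saddle point O7-C1 measures 2.06 Å (bond order 0.25) and C1-C5 measures 2.09 Å (bond order 0.35). There the two breaking bonds have come 67% of their way on the mean; in its class, 158 steps computed alike, the median is 69% and eight of ten lie between 65% and 74%: this step lies inside that span. Halved at the median of their reaction energies, +18.8 kcal/mol, these steps show a median of 67% at the saddle points of the less uphill half and of 72% in the other half: in this class the bonds have come less far at the saddle points of the less uphill steps; this step is of the less uphill half. Three classes computed alike, in the order of their median reaction energies, each with that median and with the median of how far the bonds have come at its saddle points: a 1,3-dipolar cycloaddition of a nitrile oxide to an alkyne, 118 steps: -76.2 kcal/mol, 18%; a 4 pi electrocyclic ring closure of a pentadienyl cation, 43 steps: -19.5 kcal/mol, 29%; this step's class, 158 steps: +18.8 kcal/mol, 69%. Of every 100 steps of this step's class 78 have the bond in O7-C1's place further along at the saddle point, 0 the one in C1-C5's place, and in 22 the two are level or no call can be made; in this step O7-C1 is the further along. In this step's class the bonds have come within 5 points of the class's median in eight of ten or more of the steps: so much to allow for on a next step of the class; less far the less uphill that next step is.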